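`C[C@@:6]12[CH:2]=[CH:4][C@@H:11]([CH2:5][CH2:8]1)[C:7](C#N)=[C:9]2C>>C[c:6]1[cH:2][cH:4][cH:11][c:7](C#N)[c:9]1C.[CH2:5]=[CH2:8]`

`C[C:9]1=[C:7](C#N)[C@@H:11]2[CH:4]=[CH:2][C@@:6]1(C#N)[CH2:8][CH2:5]2>>C[c:9]1[c:6](C#N)[cH:2][cH:4][cH:11][c:7]1C#N.[CH2:5]=[CH2:8]`

Taken from left to right as drawn, each of the two reactions is a retro-Diels-Alder loss of an alkene from a bicyclooctadiene to an arene.

The single change between the two structures is the group on C6: the methyl member carries a methyl group there, the cyano member a cyano group. On the left-hand side of each reaction stands one molecule, a bicycle with C6 and C11 as bridgeheads, linked by three bridges: C2 and C4, C8 and C5, C9 and C7. On the right-hand side stand two molecules: a benzene ring with three substituents, and ethene. The methyl member gives a ring with one cyano group and two methyl groups, the cyano member a ring with two cyano groups and one methyl group. In both members C6-C8 and C11-C5 break, and these two bonds are gone from the right-hand side. C5-C8 rises to a double bond, and C5 and C8 make up the ethene. C6-C2, C6-C9, C4-C11 and C11-C7 gain double-bond character in the new ring, and C2-C4 and C7-C9, drawn double on the left, become ring bonds there. The changed group sits on C6 on both sides: on the left on an atom whose bond to C8 breaks, on the right on a ring carbon, beside C2 and C9.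

Lower means further towards the negative; at 1.0 kcal/mol or less apart, two reaction energies are too close to call; the four numbers rest on the structures optimised at B3LYP-D3(BJ)/def2-SVP; for both members the reaction energy is taken between the separate, relaxed molecules of the two sides, right-hand side less left-hand side; gas phase and electronic energy are common to the four reaction energies.

At B3LYP-D3(BJ)/def2-SVP the methyl member shows a reaction energy of 0.9 kcal/mol, the cyano member one of -0.5 kcal/mol; the difference comes to 1.4 kcal/mol, and the lower value belongs to the cyano member.

The methyl member has a reaction energy of 4.5 kcal/mol at ωB97M-V/def2-TZVP, the cyano member one of 4.3 kcal/mol; with a difference of 0.2 kcal/mol no lower member is named.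

The difference, the cyano member's reaction energy less the methyl member's, is itself a reaction energy: that of a formal exchange, the cyano member's reaction run forwards and the methyl member's run backwards.

The methyl member's reaction energy shifts by +3.6 kcal/mol between B3LYP-D3(BJ)/def2-SVP and ωB97M-V/def2-TZVP; the cyano member's shifts by +4.8 kcal/mol; the difference was -1.4 kcal/mol and becomes -0.2 kcal/mol: a change of 1.2 kcal/mol.

From 110 reactions of this class 130 pairs were formed and counted: a reaction energy shifts by 4.4 kcal/mol in the median, a difference by 0.3 kcal/mol (sizes only); eight in ten differences change by 0.8 kcal/mol at most; for the 70 pairs that can be ranked at B3LYP-D3(BJ)/def2-SVP, the ranking at ωB97M-V/def2-TZVP is the same in 57, reversed in none and too close to call in 13; this pair was itself counted for the class.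

Looking ahead to the next pair of this class, carry the difference at B3LYP-D3(BJ)/def2-SVP over unchanged; eight times out of ten the difference at ωB97M-V/def2-TZVP lies within 0.8 kcal/mol of that; the lower member stays the lower in 57 of 70 pairs that can be ranked; one reaction energy alone shifts by 4.4 kcal/mol in the median, at least double the 0.3 kcal/mol of a difference; what is measured is the change of level, not the error of either level.

The rule, applied to this pair, misses by 1.2 kcal/mol, outside the 0.8 kcal/mol allowed; the cyano member lies lower at B3LYP-D3(BJ)/def2-SVP, while at ωB97M-V/def2-TZVP no lower member can be named.

How often such an estimate holds was counted on some computed cases of the class; for further cases it may hold less often.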